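Notes for later, starting at the reactant end of the path, where every bond still stands as drawn. The step: `O=C(C(F)(F)F)/[CH:9]=[S+:6]/[O-:7].C[C:1]#[C:3]c1ccoc1>>C[C:1]1=[C:3](c2ccoc2)[O:7][S:6][C@H:9]1C(=O)C(F)(F)F`. The step drawn here, read from left to right, is a 1,3-dipolar cycloaddition of a sulfine (a thiocarbonyl oxide) to an alkyne. This sulfine has two forms, and this step starts from the one with the larger group on carbon across from the oxygen; its barrier and reaction energy count from that form alone.

Start with the left-hand partner, `O=C(/[CH:9]=[S+:6]/[O-:7])C(F)(F)F`. C9 carries one hydrogen and a carbonyl group, and the carbonyl carbon in turn carries the trifluoromethyl group. C9 is double-bonded to S6, S6 has the formal positive charge, and O7, bonded to S6, has the formal negative charge. C9, S6 and O7 make a three-atom chain, and its two ends, C9 and O7, are where the new bonds land.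

The other partner, `C[C:1]#[C:3]c1ccoc1`, is an alkyne. C1 carries a methyl group, C3 carries the furan ring, and C1-C3 is the triple bond.

Reading across the arrow, C9-C1 forms and O7-C3 forms, so two new bonds join the partners. On the right, C1, C3, O7, S6 and C9 make up a five-membered ring. C9-S6 drops to a single bond, and C1-C3 is drawn as a double bond there. As drawn, S6-O7 is single on both sides. The methyl group stays on C1, the furan ring stays on C3, and the carbonyl group stays on C9. The furan ring is drawn alike on both sides.

Conventions for everything below. Unless something else is named, an energy here is an electronic energy at B3LYP-D3(BJ)/def2-SVP in the gas phase and a barrier is counted from the complex of the two partners. Bond orders are Wiberg bond orders in the IAO basis.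

Now along the path. The atoms to look at are C9 and C1, and O7 and C3. At 25% of the stretch of the path in which the bonds change, the electronic energy at B3LYP-D3(BJ)/def2-SVP in the gas phase is 19.1 kcal/mol above the complex of the two partners, with C9-C1 at 2.33 Å (bond order 0.22), O7-C3 at 2.36 Å (0.16).

Where does the transition state lie? 36% of the stretch of the path in which the bonds change lies before the transition state. The reacting atoms form a ring of five atoms there, and the shape is s-trans: the carbonyl group on C9 has its oxygen on the side of its bond to C9 away from the double bond C9-S6.

How far have the two forming bonds come at that point? Early or late is judged here by the bond orders: on average the two forming bonds have come 30% of their way at the transition state (early under 40%, late over 60%), which makes it early; the place on the way, in per cent of the stretch, is a second measure. The path runs in one stage.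

How high is the transition state? The calculation gives a barrier of 20.5 kcal/mol above the complex of the two partners, in electronic energy at B3LYP-D3(BJ)/def2-SVP in the gas phase. Beside that stands a barrier of 28.1 kcal/mol above the complex of the two partners, in electronic energy at ωB97M-V/def2-TZVP//B3LYP-D3(BJ)/def2-SVP in the gas phase.

What do C9-C1 and O7-C3 look like beyond the transition state? At 96% of the stretch of the path in which the bonds change, the electronic energy at B3LYP-D3(BJ)/def2-SVP in the gas phase is 29.3 kcal/mol below the complex of the two partners, with C9-C1 at 1.57 Å (bond order 0.95), O7-C3 at 1.46 Å (0.96). At 96% of that stretch the path is not yet at its end: the energy there lies 21.4 kcal/mol above the minimum at the product end of the path. The calculation finds a reaction energy that comes to -50.7 kcal/mol between the minima at the two ends of the path, in electronic energy at B3LYP-D3(BJ)/def2-SVP in the gas phase. The def2-SVP basis is too small for the bonds of oxidised sulfur. With the geometries unchanged, a better level, ωB97M-V/def2-TZVP, gives this step a reaction energy of -45.3 kcal/mol.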